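`CC(C)(C)[S@:8]([CH2:2][CH:5]=[CH2:1])=[O:7]`

The sulfur S8 of the starting sulfoxide `[CH2:1]=[CH:5][CH2:2][S@:8](=[O:7])C(C)(C)C` carries three groups: a tert-butyl group, the oxygen O7 and an allyl chain, which it holds through the methylene carbon C2. The chain runs on to C5, which bears one hydrogen, and ends at the terminal methylene carbon C1, with a double bond between C5 and C1. Sulfur is drawn with a defined configuration. Neither side has a ring or a formal charge as drawn. With labels on the reacting atoms, the step is `CC(C)(C)[S@:8]([CH2:2][CH:5]=[CH2:1])=[O:7]>>CC(C)(C)[S:8][O:7][CH2:1][CH:5]=[CH2:2]`. As drawn, from left to right, this step is a [2,3]-sigmatropic rearrangement of an allylic sulfoxide or selenoxide (the Mislow-Evans type).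

One molecule goes in and one comes out, with the same atoms. Five bonds are involved, all of them among S8, O7 and the three carbons of the chain. C2-S8 breaks. C1-O7 forms. That makes one bond broken and one bond formed, at the two ends of the chain. C5-C2 rises to a double bond and C1-C5 drops to a single bond, so the alkene has shifted by one position along the chain. S8-O7 drops to a single bond. At the saddle point the reacting atoms form a ring of five atoms, made up of S8, O7, C1, C5 and C2. The tert-butyl group stays on S8, and its bond to sulfur is absent from the bonds that change. In the product, O7 bears C1 as well as S8, S8 bears only O7 and the tert-butyl group, and C2 is now the terminal methylene carbon of the alkene.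

Counted from the reactant at its lowest located minimum: electronic energies, gas phase, geometries from B3LYP-D3(BJ)/def2-SVP throughout. -1.5 kcal/mol: by so much this step's barrier moves from B3LYP/def2-SVP, 15.7 kcal/mol, to B3LYP-D3(BJ)/def2-SVP, 14.2 kcal/mol. The class's own record, 63 steps computed alike: a median move of -0.8 kcal/mol, eight of ten from -1.4 kcal/mol to 0.0 kcal/mol: this step lies under the lower end of that span. What to allow for on a next step of this class computed alike: 0.8 kcal/mol around the barrier at B3LYP/def2-SVP with the class's median added, as in eight of ten or more of these steps. For this step the sum is 14.9 kcal/mol and the barrier at B3LYP-D3(BJ)/def2-SVP 14.2 kcal/mol: 0.7 kcal/mol apart, within the allowance; that allowance is the span's longer side: a step can lie beyond the nearer end of the span and within the allowance; without the median added the miss is 1.5 kcal/mol; this step is itself among the 63 steps counted. B3LYP-D3(BJ)/def2-SVP puts this step's barrier too low: on the same geometries ωB97M-V/def2-TZVP gives 27.1 kcal/mol.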